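`COC(OC)[C@H](C)[c:2]1[n:3][s:1][c:6](=O)[o:4]1>>COC(OC)[C@H](C)[C:2]#[N+:3][S-:1].O=[C:6]=[O:4]`

`CC[C@@H](C)[c:2]1[n:3][s:1][c:6](=O)[o:4]1>>CC[C@@H](C)[C:2]#[N+:3][S-:1].O=[C:6]=[O:4]`

As drawn, from left to right, either reaction is a loss of carbon dioxide from a 1,3,4-oxathiazol-2-one to a nitrile sulfide.

The two reactions share their reacting core. In the dimethoxymethyl member and in the ethyl member alike, the reactant is a neutral five-membered ring of one sulfur, one nitrogen, one oxygen and two carbon atoms. Within the ring, S1 is bonded to N3 and C6, C2 to N3 and O4, and C6 to O4; C6 also carries the carbonyl oxygen, and C2 carries the side chain. In both members two ring bonds break, C2-O4 and S1-C6, and the drawing shows no new bond between atoms that were apart. C6-O4 rises to a double bond, and C2-N3 is drawn as a triple bond in the product. The side chain begins at a carbon attached to C2, and this carbon bears a hydrogen and a methyl group. The one group that is changed stands on this same carbon: dimethoxymethyl in the dimethoxymethyl member, ethyl in the ethyl member. It sits next to C2, on the neighbouring atom and off the ring. Each member gives carbon dioxide, made up of C6, O4 and the carbonyl oxygen, and a nitrile sulfide, an open chain with a positive formal charge on N3 and a negative one on S1.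

No structure is optimised anew for either level: the geometries are those of B3LYP-D3(BJ)/def2-SVP; which barrier is the lower is said only for gaps over 1.0 kcal/mol; the numbers compared are electronic energies in the gas phase; either member's barrier starts from the reactant at its lowest located minimum.

The dimethoxymethyl member comes to a barrier of 31.0 kcal/mol at B3LYP-D3(BJ)/def2-SVP, the ethyl member to one of 32.8 kcal/mol; the gap is 1.8 kcal/mol, and the lower barrier is the dimethoxymethyl member's.

At ωB97M-V/def2-TZVP one finds a barrier of 37.4 kcal/mol for the dimethoxymethyl member and of 39.1 kcal/mol for the ethyl member; the dimethoxymethyl member's is the lower by 1.7 kcal/mol.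

Between B3LYP-D3(BJ)/def2-SVP and ωB97M-V/def2-TZVP the two barriers move by +6.4 kcal/mol (the dimethoxymethyl member) and +6.3 kcal/mol (the ethyl member); taken as the ethyl member's barrier less the dimethoxymethyl member's, the gap is +1.8 kcal/mol at B3LYP-D3(BJ)/def2-SVP and +1.7 kcal/mol at ωB97M-V/def2-TZVP, a move of 0.1 kcal/mol.

Taking the counted pairs of the class together, 189 pairs of 157 reactions, by size, the median move is 7.5 kcal/mol for a barrier and 0.4 kcal/mol for a gap, and eight gaps of ten move by 1.0 kcal/mol or less; the order that is called at B3LYP-D3(BJ)/def2-SVP, in 73 pairs, stands at ωB97M-V/def2-TZVP in 71, is turned round in none and is too close to call in 2; this pair is among those counted.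

For a further pair of this class, the gap at ωB97M-V/def2-TZVP is usually found within 1.0 kcal/mol of the gap at B3LYP-D3(BJ)/def2-SVP; a single barrier is another matter: its median move, 7.5 kcal/mol, is at least twice the gap's, 0.4 kcal/mol; these numbers are on the change of level alone, not on how true either level is.

For this pair the gap's move is 0.1 kcal/mol: within the 1.0 kcal/mol that covers eight cases of ten; the dimethoxymethyl member has the lower barrier at B3LYP-D3(BJ)/def2-SVP and at ωB97M-V/def2-TZVP alike: the order holds.

How often such an estimate holds was counted on some computed cases of the class; for further cases it may hold less often.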